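`C[C:7]#[C:5]C.C1CC([S:1][OH:9])C1`

At the reactant end of the path, C7 and C5 are joined by a triple bond in the alkyne `CC#CC`, and each of these two carbons carries one methyl group. Its partner is the sulfenic acid `[OH:9][S:1]C1CCC1`, in which S1 is bonded to a carbon of a four-membered ring and to O9, and O9 carries H9. The reaction as drawn joins these two molecules into one: `C[C:7]#[C:5]C.C1CC([S:1][OH:9])C1>>C/[CH:7]=[C:5](\C)[S@:1](C1CCC1)=[O:9]`. The step drawn here, read from left to right, is a syn addition of a sulfenic acid to an alkyne over five centres, giving the vinyl sulfoxide. Reading the two sides atom by atom, two bonds form and one breaks. C7-H9 forms, so H9 ends up on the alkyne carbon C7. C5-S1 forms, so S1 is joined to the other alkyne carbon. O9-H9 breaks, and O9 stays on S1 as the sulfoxide oxygen, drawn with a double bond to sulfur. The drawing also takes C7-C5 from a triple to a double bond. On the product side, `C/[CH:7]=[C:5](\C)[S@@:1](=[O:9])C1CCC1`, C5 carries a methyl group and S1, while C7 carries a methyl group and the former H9. The four-membered ring stays on S1 as drawn.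

Two conventions apply from here on. Unless something else is named, barriers are counted from the complex of the two partners and given in electronic energy, in the gas phase, at B3LYP-D3(BJ)/def2-SVP. Furthermore, by bond order is meant the Wiberg bond order in the IAO basis, by charge the IAO charge.

Where on the path does the transition state lie? The transition state lies at 43% of the stretch of the path in which the bonds change. The atoms to look at there are H9, C7, O9, S1 and C5. 43% into the stretch of the path in which the bonds change, the electronic energy at B3LYP-D3(BJ)/def2-SVP in the gas phase stands at 20.7 kcal/mol above the complex of the two partners; C7-H9 is 1.43 Å long (bond order 0.37), C5-S1 is 2.39 Å long (0.37), O9-H9 is 1.18 Å long (0.50). How far have the bond changes come at this saddle point? Judged by how far the bond changes have come at the transition state, 41% on average (under 40% early, over 60% late), the transition state is central; the per cent of the stretch says where it lies on the way, which is another measure. How high is the saddle point? The step has a 20.7 kcal/mol barrier at B3LYP-D3(BJ)/def2-SVP in the gas phase, in electronic energy, above the complex of the two partners. Beside it stands a 24.0 kcal/mol barrier at ωB97M-V/def2-TZVP//B3LYP-D3(BJ)/def2-SVP in the gas phase, in electronic energy, above the complex of the two partners.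

Do O9-H9 and C7-H9 change in turn, or as a pair? Along the path O9-H9 and C7-H9 change together. At the transition state itself, O9-H9 and C7-H9 are about equally far along at the transition state. And where along the stretch does C5-S1 change? C5-S1 is half changed at 46% of the stretch of the path in which the bonds change. The path has a single stage.

Then H9, C7, S1 and C5 come up again. 97% into the stretch of the path in which the bonds change, the electronic energy at B3LYP-D3(BJ)/def2-SVP in the gas phase stands at 6.6 kcal/mol below the complex of the two partners; C7-H9 is 1.10 Å long (bond order 0.86), C5-S1 is 1.92 Å long (0.80), O9-H9 is 1.86 Å long (0.06). The point at 97% of that stretch is not the path's end: its energy stands 7.8 kcal/mol above the minimum at the product end of the path. The calculation finds a -14.4 kcal/mol reaction energy at B3LYP-D3(BJ)/def2-SVP in the gas phase, in electronic energy, between the minima at the two ends of the path.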